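The alkene partner `[CH2:10]=[CH:3]C(=O)C(C)C` carries its double bond at the end of the chain. C10 is a methylene end, and C3 is bonded directly to the carbon of a ketone group whose other side bears an isopropyl group. The second partner `C[C:9](=[O:7])[O:2][OH:5]` is a peracid. Its outer oxygen O5 holds the hydrogen H5 and is joined through O2 to the acyl carbon C9, which also carries the carbonyl oxygen O7 and a methyl group.

Which bonds have to change? The whole step is `CC(C)C(=O)[CH:3]=[CH2:10].C[C:9](=[O:7])[O:2][OH:5]>>CC(C)C(=O)[C@@H:3]1[CH2:10][O:5]1.C[C:9]([OH:7])=[O:2]`. O5 ends up in a three-membered ring, so C10-O5 forms and C3-O5 forms. The peroxide link O5-O2 breaks. The hydrogen moves across the peracid: O5-H5 breaks and H5-O7 forms, which leaves `CC(=O)O` beside the epoxide `CC(C)C(=O)[C@@H]1CO1`.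

What would one expect from the structures alone? The forecaster reasoned that the acyl group on C3 pulls electron density out of the double bond and should make it a poorer partner for an electrophilic oxygen. It reasoned that the unsubstituted C10 would give nothing back, so the barrier should be raised. On the hydrogen, the forecaster pictured a shift over a small distance, with the contact to O7 expected to be established while H5 would still stand near O5. The forecaster judged that the peroxide bond would be only partly stretched at the saddle point and that the carbon-oxygen bonds would still be long there, and it guessed a central transition state. The forecaster assumed that all of this would happen in one stage, with no hidden intermediate expected.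

Before following the path, two conventions are needed. On energies, what follows is electronic energy at B3LYP-D3(BJ)/def2-SVP in the gas phase wherever nothing else is named, with each barrier counted from the complex of the two partners. On the electronic quantities, charges are IAO charges and bond orders are Wiberg bond orders in the IAO basis.

Where does the top of the path lie, and where do the five changing bonds stand there? The saddle point, with the ketone carbonyl group s-cis to the reacting double bond, is the place to look at O5 and its four neighbours: 41% into the stretch of the path in which the bonds change, the electronic energy at B3LYP-D3(BJ)/def2-SVP in the gas phase stands at 20.1 kcal/mol above the complex of the two partners; C10-O5 is 1.89 Å long (bond order 0.42), C3-O5 is 2.16 Å long (0.28), H5-O7 is 1.58 Å long (0.17), O5-H5 is 1.02 Å long (0.69), O5-O2 is 1.84 Å long (0.51). On its position: the blind forecast that the transition state would be central does not hold: judged by how far the bond changes have come, the transition state is early.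

How high is that top? The path's own value is a 20.1 kcal/mol barrier in electronic energy above the complex of the two partners at B3LYP-D3(BJ)/def2-SVP in the gas phase. A single-point energy on the same geometry yields a 30.4 kcal/mol barrier in electronic energy above the complex of the two partners at ωB97M-V/def2-TZVP//B3LYP-D3(BJ)/def2-SVP in the gas phase. As for the height, the blind forecast of 25.0 kcal/mol for the barrier in electronic energy above the complex of the two partners at B3LYP-D3(BJ)/def2-SVP in the gas phase was 4.9 kcal/mol too high.

What remains to be looked at beyond the top is the hydrogen between its two oxygens, and the peroxide link beside it. At a further point, 73% into the stretch of the path in which the bonds change, the electronic energy at B3LYP-D3(BJ)/def2-SVP in the gas phase stands at 6.5 kcal/mol above the complex of the two partners; C10-O5 is 1.56 Å long (bond order 0.81), C3-O5 is 1.89 Å long (0.58), H5-O7 is 1.39 Å long (0.35), O5-H5 is 1.16 Å long (0.51), O5-O2 is 2.13 Å long (0.16).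

Do the bonds change in a sequence? For the heavy atoms against the hydrogen, along the path O5-O2 changes before H5-O7, and along the path C10-O5 changes before O5-H5. The two bonds of the hydrogen itself come next: the blind forecast that H5-O7 would change before O5-H5 along the path does not hold: along the path H5-O7 and O5-H5 change together.

Does any of this divide the path into parts? The forecast that the path would run in one stage holds: along the path the bonds change in one stage.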